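Student: In this drawing, which bond has come furthest at the transition state, the one between the aminooxy oxygen and the carbon that bears two methyl groups, or another of the four?

Tutor: Here is the reaction as drawn: `C[CH2:8][CH:3](N)[C:7](C)(C)[O:5]N>>C[CH2:8][C:7](C)(C)[CH:3](N)[O:5]N`. The chain holds an ethyl group on a carbon that bears an amino group, and beside it a carbon with two methyl groups and an aminooxy group. The ethyl group and the aminooxy oxygen change places: C7-C8 and C3-O5 form, C3-C8 and C7-O5 break, and the reacting atoms form a ring of four atoms at the transition state.

Bond by bond, the Wiberg order (IAO basis, at B3LYP-D3(BJ)/def2-SVP) at the reactant end of the path, then at the transition state, then at the product end: C7-C8 0.00, 0.34, 0.98; C3-O5 0.02, 0.06, 0.89; C3-C8 0.99, 0.29, 0.01; C7-O5 0.91, 0.20, 0.03.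

Of the two bonds to the aminooxy oxygen, C7-O5 joins it to the carbon with the two methyl groups and C3-O5 to the carbon with the amino group; at the transition state C7-O5, which breaks, has gone through 81% of its change in bond order, the most among the bonds that form or break, and C3-O5, which forms, through 4%, the least.

Again reactant end, transition state, product end of the path: the labelled atoms' IAO charges, at B3LYP-D3(BJ)/def2-SVP, in e: C8 -0.23, -0.31, -0.22; C3 0.00, 0.12, 0.19; O5 -0.34, -0.64, -0.36; C7 0.24, 0.19, 0.04.

O5 is the oxygen of the aminooxy group, held between its nitrogen and a carbon on both sides of the drawing; of the three places it is at the transition state that O5 is most negative: by 0.30 e against the reactant end of the path, by 0.28 e against the product end. C3 is the carbon that bears the amino group and one hydrogen, next to the methylene end of the ethyl group in the reactant; on the way to the transition state C3 has become more positive by 0.12 e: the largest such shift among the labelled atoms. Summed without regard to sign, the charge on the labelled atoms is larger at the transition state than at either end of the path.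

Added up over the changing bonds that end at one atom, the Wiberg orders at the reactant end of the path, at the transition state and at the product end come to: O5 (C3-O5 and C7-O5): 0.93, 0.26, 0.92, lowest at the transition state; C3 (C3-O5 and C3-C8): 1.01, 0.35, 0.90, lowest at the transition state. Where a labelled atom with two or more changing bonds is more negative at the transition state than at either end of the path, the sum of these bonds' orders is lowest at the transition state, by 0.10 or more against both ends, in 95 of every 100 such atoms in the steps computed for this set as this one was, neither lowest nor highest by that much in 5, and highest in 0; O5 belongs to the 95 with the lowest sum at the transition state.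

For this exchange of the ethyl group and the aminooxy oxygen between the two neighbouring carbons the calculation gives a barrier of 85.7 kcal/mol in electronic energy above the minimum at the reactant end of the path at ωB97M-V/def2-TZVP//B3LYP-D3(BJ)/def2-SVP in the gas phase.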